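`O=C(N(C[CH:2]=[CH2:6])c1[c:5]cc(Cl)c(C)n1)c1cc(C(F)(F)F)ccc1`

The bonds to look at are C2-C5 and C6-C2 in `O=C(N(C[CH:2]=[CH2:6])c1[c:5]cc(Cl)c(C)n1)c1cc(C(F)(F)F)ccc1>>[CH2:6][C@H:2]1[c:5]2cc(c(nc2N(C1)C(c1cc(C(F)(F)F)ccc1)=O)C)Cl`. C2-C5 forms. C6-C2, the double bond of the allyl group in the reactant, drops to a single bond. No bond is drawn as breaking.

The step is a closure of a five-membered ring by an aryl radical onto an allyl group.

What surrounds the reacting atoms? C5 is the carbon of the pyridine ring that bears the unpaired electron, and the same ring also carries a methyl group and a chlorine atom. The ring carbon next to C5 holds the amide nitrogen. That nitrogen carries a benzoyl group with a trifluoromethyl substituent, and it also carries the allyl group, whose methylene carbon links it to C2. C6 is the terminal carbon of the allyl group. In the product, C6 stands outside the new ring as a methylene carbon bearing the unpaired electron.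

How close are C2 and C5 at the saddle, and what does C6-C2 look like there? The optimised structure shows C2-C5 at 2.29 Å in the transition structure and C6-C2 measuring 1.35 Å at the transition state.

How do these lengths compare with those of the drawn species? The allyl double bond shows a C6-C2 separation of 1.33 Å at the path's start. The new ring bond shows C2-C5 of length 1.51 Å at the path's product end, next to C6-C2 measuring 1.48 Å in the path's last minimum.

How high is the barrier, and where does the step finish? For the energies, the zero is the reactant-side minimum, in gas-phase electronic energy. A neural network potential named OrbMol v2 yielded energies and structures. The ring closure faces a 1.7 kcal/mol barrier. For the step as a whole, the computation returns a reaction energy of -35.7 kcal/mol between the two end minima. A single initial conformer stands behind the barrier. The potential was trained to match ωB97M-V/def2-TZVPD.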